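Notes on one pair, starting from the drawing of `CC(C)/[CH:7]=[S+:1]/[O-:8].C[C:5]#[CH:6]>>CC(C)[C@H:7]1[S:1][O:8][C:5](C)=[CH:6]1`. C7 carries an isopropyl group and one hydrogen and is double-bonded to S1, which also holds O8. S1 bears the formal positive charge and O8 the formal negative one. On the alkyne, C6 is the terminal carbon with its hydrogen, and C5 carries the group that varies. The methyl partner is `[CH:6]#[C:5]C`, the trifluoromethyl partner `[CH:6]#[C:5]C(F)(F)F`. Two bonds form, C7-C6 and O8-C5, and they close a five-membered ring of S1, O8, C5, C6 and C7. The varied group therefore sits directly on an atom that takes a new bond.

The forecaster pictured a cycloaddition of a nucleophilic dipole across the alkyne. It reasoned that the dipole's filled orbital and the alkyne's empty orbital would govern the step. A trifluoromethyl group should lower that empty orbital strongly and should polarize the triple bond to suit the incoming ends. A methyl group would do the opposite and would leave the alkyne less electrophilic. Size near C5 should hardly separate the two groups. The forecaster concluded that the electronic effect would decide the matter. It expected the trifluoromethyl member to have the lower barrier, and it also guessed a figure for the gap.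

Barriers are counted from the separated molecules; unless something else is named they are given in electronic energy, in the gas phase, at ωB97M-V/def2-TZVP//B3LYP-D3(BJ)/def2-SVP. The blind forecast that the trifluoromethyl member would have the lower barrier holds: the barrier in electronic energy above the separated molecules at ωB97M-V/def2-TZVP//B3LYP-D3(BJ)/def2-SVP in the gas phase for the methyl member, 20.9 kcal/mol, is higher than that for the trifluoromethyl member, 19.2 kcal/mol. On the size of the gap, the blind forecast of 3.5 kcal/mol for the gap by which the trifluoromethyl member would lie below the other, both barriers taken in electronic energy above the separated molecules at ωB97M-V/def2-TZVP//B3LYP-D3(BJ)/def2-SVP in the gas phase, came out 1.8 kcal/mol too large, which counts as a hit. Going from the methyl member to the trifluoromethyl member, the barrier in electronic energy above the separated molecules at ωB97M-V/def2-TZVP//B3LYP-D3(BJ)/def2-SVP in the gas phase of the trifluoromethyl member lies 1.7 kcal/mol below that of the methyl member. A second pair of barriers belongs in these notes too, and the barrier in electronic energy above the separated molecules at B3LYP-D3(BJ)/def2-SVP in the gas phase for the trifluoromethyl member, 9.2 kcal/mol, is lower than that for the methyl member, 10.7 kcal/mol.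

Now the two transition states. The varied group stands on C5. The bond to look at next is O8-C5. O8-C5 at the transition state of the trifluoromethyl member, 2.15 Å, is shorter than that bond at the transition state of the methyl member, 2.31 Å. Then comes the other forming bond, and C7-C6 at the transition state of the trifluoromethyl member, 2.23 Å, is longer than that bond at the transition state of the methyl member, 2.13 Å. Bond orders are Wiberg bond orders in the IAO basis, at B3LYP-D3(BJ)/def2-SVP. Taking O8-C5 again, the share of its change in bond order that O8-C5 has made at the transition state of the methyl member, 22%, and that at the transition state of the trifluoromethyl member, 25%, are about the same. For C7-C6, the share of its change in bond order that C7-C6 has made at the transition state of the methyl member, 38%, is larger than that at the transition state of the trifluoromethyl member, 32%. The transition state is early in both members. The step ends at the ring, and the reaction energy in electronic energy between the separate, relaxed molecules of the two sides at ωB97M-V/def2-TZVP//B3LYP-D3(BJ)/def2-SVP in the gas phase for the trifluoromethyl member, -57.6 kcal/mol, is lower than that for the methyl member, -54.2 kcal/mol.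

And the O8-C5 distance at the transition state: does it go along with the barrier in this pair?

In this pair the lower barrier in electronic energy above the separated molecules at ωB97M-V/def2-TZVP//B3LYP-D3(BJ)/def2-SVP in the gas phase goes with the shorter O8-C5 distance at the transition state.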